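On seeing `CC(C)C[C:5]1=[CH:9][CH2:1][S:4](=O)(=O)[C@H:3]1C>>CC(C)C/[C:5]([CH:9]=[CH2:1])=[CH:3]/C.O=[S:4]=O`, the forecaster thought at once of a single event in which both carbon-sulfur bonds would go. As drawn, from left to right, this step is a cheletropic loss of sulfur dioxide from a 3-sulfolene to a diene. The drawing settles what can be settled without a calculation. The drawn ring has five atoms, one of them sulfur. Its double bond joins C5 to C9. C3 carries a methyl group, C5 carries an isobutyl group, and C1 is a methylene carbon. Both C1-S4 and C3-S4 break, and S4 leaves with its two oxygen atoms. What the drawing leaves open is how high the barrier is, how long the two bonds are at the saddle point, and where that point stands between the two ends.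

The forecaster reasoned that the ring would already be close to the shape the departure needs. It argued that the conjugated diene and the small stable molecule would supply a driving force. It guessed a figure for the barrier from these two thoughts. The forecaster thought the methyl group on C3 would make C3-S4 a bit weaker and more willing to lengthen. It also expected the new double bond between C5 and C3 to gain extra stabilisation from its three substituents. The forecaster concluded that C3-S4 should be the longer of the two at the transition state, with C1-S4 the shorter. It judged that both bonds would be stretched only part of the way to separation, and that the shift among the carbon-carbon bonds would be partial. The forecaster concluded that the transition state should be central.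

Before any of this can be tested, a sceptic asks whether one saddle point links the two sides. The calculation locates a transition state with a single imaginary frequency of 276i cm-1, and the path has a single stage. How far has the bond to the methylene carbon stretched? The optimised structures have C1-S4 measuring 1.84 Å at the reactant end of the path and C1-S4 measuring 2.50 Å at the transition state. The forecast of 2.32 Å for C1-S4 was 0.18 Å too short. And the bond to the carbon that bears the methyl group? Along the same path there is C3-S4 measuring 1.86 Å at the reactant end of the path and C3-S4 measuring 2.19 Å at the transition state. The forecast of 2.42 Å for C3-S4 was 0.23 Å too long. Set side by side, C1-S4 at the transition state, 2.50 Å, is longer than C3-S4, 2.19 Å. How do the two bonds share the motion across the saddle point? Of the stretching of the two breaking bonds in the imaginary mode, C1-S4 makes up 51%.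

Lengths alone leave open how much bonding remains. For that question, bond orders are Wiberg bond orders in the IAO basis and charges are IAO charges, at B3LYP-D3(BJ)/def2-SVP. What happens to the sulfur atom? The calculation assigns a charge of 1.90 e on S4 at the reactant end of the path and a charge of 1.49 e on S4 at the transition state. The two carbon-sulfur bonds retain a bond order of 0.26 for C1-S4 and a bond order of 0.41 for C3-S4. In the carbon frame the saddle point shows a bond order of 1.46 for C1-C9, a bond order of 1.27 for C5-C3 and a bond order of 1.44 for C9-C5. How far along does that put each breaking bond? C1-S4 has covered 65% of the way to its product bond order, and C3-S4 has covered 47% of the way to its product bond order. At the transition state, C1-S4 is further along than C3-S4. The two breaking bonds have made 56% of their change in bond order on average at the transition state, with a synchronicity of 0.83 at the transition state. The blind forecast that the transition state would be central holds: this is a central transition state.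

The remaining question is height, and it needs a convention. The level is ωB97M-V/def2-TZVP//B3LYP-D3(BJ)/def2-SVP in the gas phase and the energies are given in enthalpy, unless something else is named; a barrier is counted from the reactant at its lowest located minimum. What separates the two sides? The calculation arrives at a reaction energy in enthalpy between the separate, relaxed molecules of the two sides at ωB97M-V/def2-TZVP//B3LYP-D3(BJ)/def2-SVP in the gas phase that comes to 17.0 kcal/mol. Does a surrounding medium move the barrier? Going from the gas phase to the SMD (solvation model based on density) continuum model of acetonitrile at B3LYP-D3(BJ)/def2-SVP, in electronic energy, moves the barrier, counted from the reactant at its lowest located minimum, by 0.8 kcal/mol, which counts as about the same. And a second medium? Going from the gas phase to the SMD (solvation model based on density) continuum model of toluene at B3LYP-D3(BJ)/def2-SVP, in electronic energy, moves the barrier, counted from the reactant at its lowest located minimum, by 0.3 kcal/mol, which counts as about the same. How high, then, is the saddle point itself? On the geometries optimised at B3LYP-D3(BJ)/def2-SVP, the saddle point's and those of the minima on both sides, the barrier in enthalpy above the reactant at its lowest located minimum in the gas phase comes to 21.6 kcal/mol at B3LYP-D3(BJ)/def2-SVP, 23.8 kcal/mol at B3LYP-D3(BJ)/6-31G(d), 30.9 kcal/mol at ωB97X-D/6-311+G(d,p), 30.9 kcal/mol at ωB97X-D/def2-SVP and 35.4 kcal/mol at ωB97M-V/def2-TZVP. The blind forecast of 33.0 kcal/mol for the barrier in enthalpy above the reactant at its lowest located minimum at ωB97M-V/def2-TZVP//B3LYP-D3(BJ)/def2-SVP in the gas phase was 2.4 kcal/mol too low.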